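Let us put the step on the board: `COC(=O)C[NH2+:8][BH3-:6].COC[N:4]=[CH2:7]>>COC(=O)C[NH:8][BH2:6].COC[NH:4][CH3:7]`.

Two bonds have to form, H8-N4 and H6-C7, and two have to break, H8-N8 and B6-H6. So H8 leaves N8 and lands on N4, while H6 leaves B6 and lands on C7. C7-N4 drops to a single bond. On the left, as drawn, N8 carries a formal plus charge and B6 a formal minus charge; on the right, both are neutral. N4 bears the methoxymethyl group, C7 is the methylene end of the imine, and the ester group stays untouched on its side. As drawn, from left to right, this step is a transfer of two hydrogens from an amine borane to an imine.

The saddle point and the minima on both sides come from optimisation at B3LYP-D3(BJ)/def2-SVP, and each further level here is a single point on those geometries. How high does the saddle point stand, and how far does that number differ from level to level? Unless something else is named, an energy here is an electronic energy at B3LYP-D3(BJ)/def2-SVP in the gas phase and a barrier is counted from the separated molecules. We start with the level of the geometry itself. The calculation gives a 3.0 kcal/mol barrier in electronic energy above the separated molecules at B3LYP-D3(BJ)/def2-SVP in the gas phase.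

Now we keep the basis set and change the functional. Single points on these structures give a 0.9 kcal/mol barrier in electronic energy above the separated molecules at PBE0-D3(BJ)/def2-SVP//B3LYP-D3(BJ)/def2-SVP in the gas phase and a 16.8 kcal/mol barrier in electronic energy above the complex of the two partners at PBE0-D3(BJ)/def2-SVP//B3LYP-D3(BJ)/def2-SVP in the gas phase. The depth of the complex is no sharp number here: in a double-zeta basis close partners borrow each other's basis functions, and that lowers both the complex and the transition state by a few kcal/mol against the separated molecules.

Next, let us change both the functional and the basis set. What do we have then? That single point gives a 10.9 kcal/mol barrier in electronic energy above the separated molecules at ωB97X-D/def2-TZVP//B3LYP-D3(BJ)/def2-SVP in the gas phase.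

Now the two ends of the path. Where do the products stand against the reactants? The optimised minima give a reaction energy of -30.9 kcal/mol in electronic energy between the separate, relaxed molecules of the two sides at B3LYP-D3(BJ)/def2-SVP in the gas phase. On those minima, single points give a reaction energy of -31.6 kcal/mol in electronic energy between the separate, relaxed molecules of the two sides at PBE0-D3(BJ)/def2-SVP//B3LYP-D3(BJ)/def2-SVP in the gas phase and a reaction energy of -31.2 kcal/mol in electronic energy between the separate, relaxed molecules of the two sides at ωB97X-D/def2-TZVP//B3LYP-D3(BJ)/def2-SVP in the gas phase.

Back to the saddle point, where we set each single point against the level of the geometry, in the order we took them. We begin with the level that keeps the basis set. Going from B3LYP-D3(BJ)/def2-SVP to PBE0-D3(BJ)/def2-SVP//B3LYP-D3(BJ)/def2-SVP, in electronic energy in the gas phase, lowers the barrier, counted from the separated molecules, by 2.1 kcal/mol. Then we take the level that changes both. Going from B3LYP-D3(BJ)/def2-SVP to ωB97X-D/def2-TZVP//B3LYP-D3(BJ)/def2-SVP, in electronic energy in the gas phase, raises the barrier, counted from the separated molecules, by 7.9 kcal/mol.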